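The bonds to be made and broken are read from the reaction `CO[C:4]1=[C:8](c2cccnc2)[C@H:9]2CC[C@@H:7]1[C:6]2=[O:5]>>CO[C:4]1=[CH:7]CC[CH:9]=[C:8]1c1cccnc1.[C-:6]#[O+:5]`: C9-C6 and C7-C6 break, and no new bond between separate atoms forms. The step drawn here, read from left to right, is a cheletropic loss of carbon monoxide from a cyclic ketone to a diene. The reactant is a bicyclic ketone with seven carbons in its skeleton. C9 and C7 are its bridgeheads, and three bridges join them: the carbonyl carbon C6 by itself, a pair of methylene carbons, and the alkene pair C8 and C4. C6 is bonded to C9, C7 and its carbonyl oxygen O5, and to nothing else. Each bridgehead bears one hydrogen and is a stereocentre as drawn. C4 bears a methoxy group and is bonded to C7. C8 bears a pyridine ring and is bonded to C9; the ring carbon joined to C8 is separated from the pyridine nitrogen by one further carbon. The organic product is a six-membered ring in which the diene runs from C7 through C4 and C8 to C9, and the two methylene carbons close the ring between C9 and C7. C4-C7 rises to a double bond, C9-C8 rises to a double bond, and C8-C4 drops to a single bond. Neither C9 nor C7 is a stereocentre in the diene. C6-O5, drawn double in the ketone, is drawn triple in carbon monoxide, with a formal negative charge on C6 and a formal positive charge on O5. Nothing was optimised in a solvent model: the gas-phase geometries are kept, and the energy in such a model is computed on them as they are; the barriers told here are electronic energies, all at B3LYP-D3(BJ)/def2-SVP; each barrier stands above the reactant at its lowest located minimum. For this step the calculation gives a barrier of 36.6 kcal/mol in the gas phase and of 37.7 kcal/mol in a conductor-like polarizable continuum model of toluene: a change of +1.1 kcal/mol. Among the steps counted for the class, 453 in all, this change of medium moves the barrier by +1.1 kcal/mol in the median; +0.6 kcal/mol to +1.4 kcal/mol covers eight of ten steps; this step belongs to those counted and lies within that span. If a further step of this class is in question, the estimate of the barrier in the conductor-like model of toluene is the value in the gas phase plus 1.1 kcal/mol; the margin that goes with the estimate is 0.5 kcal/mol, the farthest that the span runs from its median; the margin speaks of the shift alone and leaves open whether the continuum model is right. For the step at hand, 36.6 kcal/mol plus 1.1 kcal/mol gives 37.7 kcal/mol, the very value computed in the conductor-like model of toluene, to the tenth; the barrier in the gas phase, left as it is, lies 1.1 kcal/mol from the value computed in the conductor-like model of toluene.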